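How far have the two new bonds come when this step reaches its transition state?

I start from the drawing: `CC(=O)[C:3]#[N+:5][N-:9]C.c1csc([CH:4]=[O:1])c1>>CC(=O)[C:3]1=[N:5][N:9](C)[C@H:4](c2cccs2)[O:1]1`.

The step drawn here, read from left to right, is a 1,3-dipolar cycloaddition of a nitrile imine to a carbonyl group.

Partner A is `C[N-:9][N+:5]#[C:3]C(C)=O`, which bears C3, N5 and N9, and partner B is `[O:1]=[CH:4]c1cccs1`, which bears O1 and C4.

I read the structures next. C3 carries the acetyl group. N5 sits between C3 and N9, and it bears the formal positive charge. N9 carries the methyl group and the formal negative charge. C4 carries the thiophene ring and one hydrogen. Two bonds form: C3-O1 and N9-C4. That closes a ring through C3, O1, C4, N9 and N5, so the product has a five-membered ring. C3-N5 drops to a double bond. O1-C4 drops to a single bond. The formal charges are gone from the product as drawn.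

That leaves me with open questions. Does one new bond get further than the other? Which partner gives electrons? What does each partner pay to reach its shape?

I go to the transition state now. The reacting atoms form a ring of five atoms there. The optimised structure has 2.05 Å for C3-O1 and 2.20 Å for N9-C4 at the transition state. My yardstick is the closed ring, with a C3-O1 distance of 1.38 Å at the product end of the path and an N9-C4 distance of 1.48 Å.

How far is that in terms of bonding? By bond order is meant the Wiberg bond order in the IAO basis, by charge the IAO charge, at B3LYP-D3(BJ)/def2-SVP. The saddle point has a C3-O1 bond order of 0.27 at the transition state and an N9-C4 bond order of 0.28. N9-C4 and C3-O1 are about equally far along at the transition state. The two forming bonds have made 28% of their change in bond order on average at the transition state. The old multiple bonds come next, with a C3-N5 bond order of 2.00 and an O1-C4 bond order of 1.53.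

Where does that place the saddle point? The transition state is early. Is there a stop on the way? The path runs in one stage.

Which way does charge move? Partner A has given up 0.12 e of charge at the transition state, and partner B has taken up 0.12 e of charge at the transition state.

Now I turn to the energy. Barriers are counted from the complex of the two partners; unless something else is named they are given in electronic energy, in the gas phase, at ωB97M-V/def2-TZVP//B3LYP-D3(BJ)/def2-SVP. How high is the climb? The calculation gives a barrier of 13.1 kcal/mol in electronic energy above the complex of the two partners at ωB97M-V/def2-TZVP//B3LYP-D3(BJ)/def2-SVP in the gas phase.

What does the bending cost each partner? The electronic distortion energy of partner A at B3LYP-D3(BJ)/def2-SVP in the gas phase, 17.1 kcal/mol, is larger than that of partner B, 4.7 kcal/mol. What do the bent partners get back? The structure has an electronic interaction energy of -20.9 kcal/mol between the two distorted partners at the transition state at B3LYP-D3(BJ)/def2-SVP in the gas phase.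

Where does the step end? The path closes with a reaction energy of -41.5 kcal/mol in electronic energy between the minima at the two ends of the path at ωB97M-V/def2-TZVP//B3LYP-D3(BJ)/def2-SVP in the gas phase.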